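`CC(C)[C:6]#[N+:2][O-:8].C[C:9]#[C:1]C(F)(F)F>>CC(C)[c:6]1[n:2][o:8][c:9](C)[c:1]1C(F)(F)F`

`CC(C)[C:6]#[N+:2][O-:8].CC[C:1]#[C:9]C>>CC[c:1]1[c:6](C(C)C)[n:2][o:8][c:9]1C`

The two reactions drawn here belong to one class: read from left to right, each is a 1,3-dipolar cycloaddition of a nitrile oxide to an alkyne.

The single change between the two structures is the group on C1 of the alkyne: a trifluoromethyl group in the trifluoromethyl member, an ethyl group in the ethyl member. The other partner is the same in both, a nitrile oxide with an isopropyl group on C6, a triple bond from C6 to N2, a formal positive charge on N2 and a formal negative charge on O8. Each alkyne has its triple bond between C1 and C9, and C9 bears a methyl group in both. In each reaction C6-C1 forms and O8-C9 forms. These two new bonds tie the two ends of the nitrile oxide to the two alkyne carbons, and C6, N2, O8, C9 and C1 close into a ring of five atoms. No bond is broken as drawn: C6-N2 and C1-C9, triple in the reactants, remain as ring bonds. C1 is itself a reacting atom, and the varied group stands directly on it. Each product is an isoxazole with three substituents on its ring: isopropyl on C6, methyl on C9 and the varied group on C1.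

Both members' barriers are counted from the separated molecules; one set of geometries, from B3LYP-D3(BJ)/def2-SVP, serves both kinds of energy, and the harmonic frequencies come from there too; all barriers here come from one level, B3LYP-D3(BJ)/def2-SVP, in the gas phase; two barriers that lie 1.0 kcal/mol or less apart count as too close to call; for the free energies every molecule counts as an ideal gas at 1 atm and 298.15 K; at the saddle point the two molecules move as one: of two molecules' translation and rotation only one molecule's is left, and the free energy counts that loss where the electronic energy does not.

In electronic energy one finds a barrier of 5.6 kcal/mol for the trifluoromethyl member and of 12.1 kcal/mol for the ethyl member; the gap is 6.5 kcal/mol, and the lower barrier is the trifluoromethyl member's.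

In free energy, the trifluoromethyl member has a barrier of 19.3 kcal/mol and the ethyl member one of 27.7 kcal/mol; between the two lies a gap of 8.4 kcal/mol, the trifluoromethyl member being the lower.

The trifluoromethyl member's barrier moves by +13.7 kcal/mol from electronic energy to free energy, the ethyl member's by +15.6 kcal/mol: the gap (the ethyl member's barrier less the trifluoromethyl member's) goes from +6.5 kcal/mol to +8.4 kcal/mol and so moves by 1.9 kcal/mol.

For the 182 pairs counted in this class, which 139 reactions make up, by size, the median move is 12.2 kcal/mol for a barrier and 0.6 kcal/mol for a gap, and eight gaps of ten move by 1.2 kcal/mol or less; counted over the 99 pairs whose gap is called in electronic energy: the same order in free energy in 81, the other order in 1, too close to call in 17; the count takes in this pair too.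

For a further pair of this class, the gap in free energy is usually found within 1.2 kcal/mol of the gap in electronic energy; the barriers themselves move at least twice as far: 12.2 kcal/mol in the median against 0.6 kcal/mol; these numbers are on the change of the kind of energy alone, not on how true the harmonic treatment is.

This pair's gap moves by 1.9 kcal/mol, beyond the allowance of 1.2 kcal/mol; the order of the two holds, with the trifluoromethyl member the lower in electronic energy as in free energy.

How often such an estimate holds was counted on some computed cases of the class; for further cases it may hold less often.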